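Look with me at what is drawn: `CO[c:3]1[cH:2][cH:7]o[cH:5]1.FC[CH:8]=[O:1]>>CO[C:3]1=[CH:2][C@@H:7]2O[C@H:5]1[O:1][C@H:8]2CF`. Which groups sit near the reacting atoms? In the five-membered ring, C5 and C7 are the two carbons bonded to the ring oxygen, and each carries one hydrogen. The methoxy group stands on C3. That carbon is bonded directly to C5 and reaches C7 through C2. In the other molecule, C8 carries one hydrogen and the fluoromethyl group, and it is double-bonded to O1.

Which bonds must form? Two: C7-C8 and C5-O1. C8-O1 drops to a single bond, and so do C7-C2 and C3-C5, while C2-C3 rises to a double bond. In the product the ring oxygen still links C5 and C7, and a second bridge, made of C8 and O1, links the same two carbons.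

As drawn, from left to right, this step is a hetero-Diels-Alder reaction of a diene with a heterodienophile.

The saddle point in this calculation is exo, and at that point the reacting atoms form a ring of six atoms. It was optimised at B3LYP-D3(BJ)/def2-SVP, as were the minima on both sides, and every other level here is a single point on those geometries. What, then, is open? How high is the barrier at each level, and what reaction energy goes with it? The level is B3LYP-D3(BJ)/def2-SVP in the gas phase, the energies are given in electronic energy and a barrier is counted from the separated molecules, unless something else is named.

Where do we start? With the geometry's own level, which has a barrier of 18.1 kcal/mol at B3LYP-D3(BJ)/def2-SVP in the gas phase, in electronic energy, above the separated molecules. The first single point brings a barrier of 22.5 kcal/mol at B3LYP/6-31G(d)//B3LYP-D3(BJ)/def2-SVP in the gas phase, in electronic energy, above the separated molecules. The remaining two share one basis set. One of them yields a barrier of 20.9 kcal/mol at ωB97M-V/def2-TZVP//B3LYP-D3(BJ)/def2-SVP in the gas phase, in electronic energy, above the separated molecules. The other yields a barrier of 23.5 kcal/mol at ωB97X-D/def2-TZVP//B3LYP-D3(BJ)/def2-SVP in the gas phase, in electronic energy, above the separated molecules.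

And the two sides of the step? Take the levels in the same order. The geometry's own level assigns the step a -3.8 kcal/mol reaction energy at B3LYP-D3(BJ)/def2-SVP in the gas phase, in electronic energy, between the separate, relaxed molecules of the two sides. Next comes a -0.4 kcal/mol reaction energy at B3LYP/6-31G(d)//B3LYP-D3(BJ)/def2-SVP in the gas phase, in electronic energy, between the separate, relaxed molecules of the two sides. The pair with the shared basis set gives a -7.5 kcal/mol reaction energy at ωB97M-V/def2-TZVP//B3LYP-D3(BJ)/def2-SVP in the gas phase, in electronic energy, between the separate, relaxed molecules of the two sides. Its partner gives a -3.7 kcal/mol reaction energy at ωB97X-D/def2-TZVP//B3LYP-D3(BJ)/def2-SVP in the gas phase, in electronic energy, between the separate, relaxed molecules of the two sides.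

How far apart do the barriers lie? Return to the saddle point and set each single point against the geometry's own level. For the single point we took first, from B3LYP-D3(BJ)/def2-SVP to B3LYP/6-31G(d)//B3LYP-D3(BJ)/def2-SVP the barrier, counted from the separated molecules, rises by 4.4 kcal/mol; both barriers are in electronic energy in the gas phase. For the next one, from B3LYP-D3(BJ)/def2-SVP to ωB97M-V/def2-TZVP//B3LYP-D3(BJ)/def2-SVP the barrier, counted from the separated molecules, rises by 2.8 kcal/mol; both barriers are in electronic energy in the gas phase. And for the remaining one, from B3LYP-D3(BJ)/def2-SVP to ωB97X-D/def2-TZVP//B3LYP-D3(BJ)/def2-SVP the barrier, counted from the separated molecules, rises by 5.4 kcal/mol; both barriers are in electronic energy in the gas phase.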